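Two bonds have to be made in `COC(=O)C[C:4]#[N+:2][S-:3].c1csc([CH:9]=[CH2:7])c1>>COC(=O)C[C:4]1=[N:2][S:3][C@@H:9](c2cccs2)[CH2:7]1`: C4-C7 and S3-C9. C7-C9 drops to a single bond. C4-N2 is drawn triple in `COC(=O)C[C:4]#[N+:2][S-:3]` and double in `COC(=O)C[C:4]1=[N:2][S:3][C@@H:9](c2cccs2)[CH2:7]1`. C9 carries the thiophene ring, and C4 carries the methylene group of the ester side chain. The new ring of the product has five members, one nitrogen and one sulfur among them. As drawn, from left to right, this step is a 1,3-dipolar cycloaddition of a nitrile sulfide to an alkene.

What has to be known now? How high does the saddle point between these two ends stand, and does one number alone deserve the name of barrier? A sceptic asks what each candidate counts, and from where. The terms come before any figure: unless something else is named, an energy here is an electronic energy at ωB97M-V/def2-TZVP on geometries from B3LYP-D3(BJ)/def2-SVP in the gas phase, and a barrier is counted from the separated molecules. The saddle point stands at a barrier in electronic energy above the separated molecules at ωB97M-V/def2-TZVP//B3LYP-D3(BJ)/def2-SVP in the gas phase that comes to 6.9 kcal/mol.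

That figure treats the nuclei as motionless, so the vibrations are the next thing to ask about. Zero-point energy is the energy of vibration that a molecule retains even in its lowest vibrational state. With this term included, the calculation arrives at a barrier in electronic energy with zero-point energy above the separated molecules at ωB97M-V/def2-TZVP//B3LYP-D3(BJ)/def2-SVP in the gas phase that comes to 8.0 kcal/mol. Going from electronic energy to electronic energy with zero-point energy at B3LYP-D3(BJ)/def2-SVP in the gas phase raises the barrier, counted from the separated molecules, by 1.1 kcal/mol.

What, then, does enthalpy do to the figure? The answer is a barrier in enthalpy above the separated molecules at ωB97M-V/def2-TZVP//B3LYP-D3(BJ)/def2-SVP in the gas phase that comes to 7.6 kcal/mol. Going from electronic energy to enthalpy at B3LYP-D3(BJ)/def2-SVP in the gas phase moves the barrier, counted from the separated molecules, by 0.7 kcal/mol, which counts as about the same.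

Free energy is the next kind to examine. Here the saddle point stands at a barrier in free energy (harmonic, 1 atm) above the separated molecules at ωB97M-V/def2-TZVP//B3LYP-D3(BJ)/def2-SVP in the gas phase that comes to 21.0 kcal/mol. Going from electronic energy to free energy (harmonic, 1 atm) at B3LYP-D3(BJ)/def2-SVP in the gas phase raises the barrier, counted from the separated molecules, by 14.0 kcal/mol.

Does the treatment of the low modes matter? The calculation has a barrier in free energy (low modes after Grimme, 1 atm) above the separated molecules at ωB97M-V/def2-TZVP//B3LYP-D3(BJ)/def2-SVP in the gas phase that comes to 22.2 kcal/mol. Going from electronic energy to free energy (low modes after Grimme, 1 atm) at B3LYP-D3(BJ)/def2-SVP in the gas phase raises the barrier, counted from the separated molecules, by 15.3 kcal/mol.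

One choice remains open, the standard state, and it has to be checked for each treatment of the low modes. The first answer is a barrier in free energy (harmonic, 1 M) above the separated molecules at ωB97M-V/def2-TZVP//B3LYP-D3(BJ)/def2-SVP in the gas phase that comes to 19.1 kcal/mol. The second answer is a barrier in free energy (low modes after Grimme, 1 M) above the separated molecules at ωB97M-V/def2-TZVP//B3LYP-D3(BJ)/def2-SVP in the gas phase that comes to 20.3 kcal/mol.

Where does the step lead? The path shows a reaction energy in electronic energy between the minima at the two ends of the path at B3LYP-D3(BJ)/def2-SVP in the gas phase that comes to -32.3 kcal/mol. The same path shows a reaction energy in electronic energy between the minima at the two ends of the path at ωB97M-V/def2-TZVP//B3LYP-D3(BJ)/def2-SVP in the gas phase that comes to -42.3 kcal/mol.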